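What does this step do to its bonds, and what stands on each side of `CCC(=O)C[C@@:8]1([Cl:1])[N:2]=[N:3]1>>CCC(=O)C[C:8][Cl:1].[N:2]#[N:3]`?

The bonds to look at are C8-N2 and C8-N3: both break, and no new bond forms between any two atoms. As drawn, from left to right, this step is a loss of dinitrogen from a diazirine to a carbene.

The left side holds a single molecule, a ketone with a three-membered ring at the end of its chain. In that ring, C8 is bonded to both nitrogens, and N2 and N3 share a double bond. Outside the ring, C8 carries Cl1 and a methylene group, which leads to the carbonyl carbon of the ketone, and an ethyl group completes the ketone. The right side holds two separate molecules. One is the carbene, in which C8 has two neighbours and no formal charge. The other is dinitrogen, with N2 and N3 joined by a triple bond and bonded to nothing else.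

By reaction energy is meant the difference between the separate, relaxed molecules of the two sides; all energies are electronic energies in the gas phase; one set of geometries, optimised at B3LYP-D3(BJ)/def2-SVP, serves both levels. At B3LYP/def2-SVP this step's reaction energy is 9.7 kcal/mol; at B3LYP-D3(BJ)/def2-SVP it is 13.9 kcal/mol; that is a shift of +4.2 kcal/mol. In this class, with 107 steps counted, shifts run from +2.5 kcal/mol to +4.5 kcal/mol in eight cases of ten, with a median of +3.3 kcal/mol; among those counted, this step lies inside that span. For a further step of this class, its reaction energy at B3LYP/def2-SVP plus 3.3 kcal/mol stands for the one at B3LYP-D3(BJ)/def2-SVP, with a margin of 1.2 kcal/mol (how far the span above reaches from its median); it is the shift's spread that the margin measures: how near either level comes to the true value is another matter. Worked on this step, 9.7 kcal/mol plus 3.3 kcal/mol makes 13.0 kcal/mol; the calculation at B3LYP-D3(BJ)/def2-SVP has 13.9 kcal/mol; the difference, 0.9 kcal/mol, is inside the margin. B3LYP-D3(BJ)/def2-SVP puts this step's reaction energy too high: on the same geometries ωB97M-V/def2-TZVP gives +7.6 kcal/mol.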